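What the forecaster could see was the pair of drawn structures, the bonds that change, and the level and medium asked for; what it could not see was any computed energy, length or bond order. The reaction is `CC(=O)O/[CH:9]=[CH:7]/[CH:1]=[CH2:3].C[N:2]=[O:8]>>CC(=O)O[C@H:9]1[CH:7]=[CH:1][CH2:3][O:8][N:2]1C`, and partner A is `[CH2:3]=[CH:1]/[CH:7]=[CH:9]/OC(C)=O`, which bears C1, C3, C7 and C9, and partner B is `C[N:2]=[O:8]`, which bears N2 and O8. Read off the drawing, C9-N2 forms and C3-O8 forms, so a ring of six atoms closes in the product `CC(=O)O[C@H:9]1[CH:7]=[CH:1][CH2:3][O:8][N:2]1C`. Within partner A the acetoxy group stands on C9, while C3 is the unsubstituted methylene end. Within partner B the methyl group stands on N2.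

The forecaster reasoned that the ester oxygen on C9 would feed its lone pair into the four-carbon unit and push electron density toward C3. It thought of the nitroso group as a strong electrophile, so the two partners should pair with a narrow orbital gap. The forecaster assumed that the nitroso group would need only a slight deformation. From these points it expected a barrier on the low side. For the geometry, the forecaster argued that C3 should reach toward O8 sooner, and that the carbon-oxygen contact should be the tighter of the two. The forecaster pictured C9-N2 as the slower bond, since it thought C9 the more substituted carbon and the one where the acetoxy group would steady a growing positive character. The forecaster judged that the saddle point would be central, since the tighter contact should already be substantially made.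

The calculation locates an exo saddle point in which the reacting atoms form a ring of six atoms, with a single imaginary frequency of 384i cm-1, and the path has a single stage. The geometry comes before the energies. At the nitrogen end, the optimised structure has C9-N2 measuring 1.93 Å at the transition state. The forecast of 2.32 Å for C9-N2 came out 0.39 Å too long. At the oxygen end it has C3-O8 measuring 2.21 Å. For this second contact, the forecast of 2.02 Å for C3-O8 came out 0.19 Å too short.

The motion along the imaginary mode can be divided between these two contacts: of the stretching of the two forming bonds in the imaginary mode, C9-N2 makes up 76%.

On conventions for the energies, the level is ωB97M-V/def2-TZVP//B3LYP-D3(BJ)/def2-SVP in the gas phase and the energies are given in electronic energy, unless something else is named; a barrier is counted from the separated molecules. A decomposition is available at the level of the geometry: the 23.7 kcal/mol of electronic energy to distort partner A, the 3.3 kcal/mol of electronic energy to distort partner B and the electronic interaction energy of -16.9 kcal/mol between them add up to the barrier of 10.1 kcal/mol in electronic energy above the separated molecules at B3LYP-D3(BJ)/def2-SVP in the gas phase. The height of the saddle point depends on the method used for the energy: with the saddle point and the minima on both sides kept as optimised at B3LYP-D3(BJ)/def2-SVP, the barrier in electronic energy above the separated molecules in the gas phase comes to 10.1 kcal/mol at B3LYP-D3(BJ)/def2-SVP, 14.8 kcal/mol at B3LYP-D3(BJ)/def2-TZVP, 16.3 kcal/mol at M06-2X/6-31G(d), 18.2 kcal/mol at ωB97X-D/6-311+G(d,p) and 20.2 kcal/mol at ωB97M-V/def2-TZVP. Concerning that final value, the blind forecast of 9.0 kcal/mol for the barrier in electronic energy above the separated molecules at ωB97M-V/def2-TZVP//B3LYP-D3(BJ)/def2-SVP in the gas phase came out 11.2 kcal/mol too low.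

The remaining question is where along the path the saddle point lies. Here by bond order is meant the Wiberg bond order in the IAO basis, by charge the IAO charge, at B3LYP-D3(BJ)/def2-SVP. In these terms C9-N2 stands at 47% of its change in bond order at the transition state, and C3-O8 stands at 32% of its change in bond order. The calculation further finds that on average the two forming bonds stand at 39% of their change in bond order. The blind forecast that the transition state would be central does not hold: the transition state is early.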